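`FC(F)(F)[C:4](=[CH2:8])[CH2:9][CH2:2][C:5](C(F)(F)F)=[CH2:1]`

A: A trifluoromethyl group sits on C4 and another on C5. Each of these two carbons carries a double bond to a terminal methylene group, C8 on C4 and C1 on C5, and a single bond into the chain, C9 on C4 and C2 on C5. Neither C4 nor C5 bears a hydrogen. The reaction as drawn is `FC(F)(F)[C:4](=[CH2:8])[CH2:9][CH2:2][C:5](C(F)(F)F)=[CH2:1]>>FC(F)(F)[C:4]([CH2:8][CH2:1][C:5](C(F)(F)F)=[CH2:2])=[CH2:9]`.

B: What links the two alkene units?

A: The methylene groups C9 and C2, bonded to each other. So the chain runs C8, C4, C9, C2, C5, C1: six carbons with a double bond at each end, and neither side as drawn holds a ring.

B: Which bonds change, then?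

A: The central single bond of the chain goes and the two terminal carbons join. C9-C2 breaks. C8-C1 forms.

B: And the double bonds?

A: They move along the chain. C4-C9 rises to a double bond and C2-C5 rises to a double bond, while C8-C4 drops to a single bond and C5-C1 drops to a single bond. This is a Cope rearrangement.

B: Is the product a new compound?

A: The two sides are the same molecule, and only the labels tell them apart. In the product C8 and C1 are the linking methylene groups, and C9 and C2 are the terminal ones. Each trifluoromethyl group stays on its own carbon throughout.

B: What shape do the reacting atoms take at the saddle point?

A: There they form a ring of six atoms, a chair. How high that saddle point stands is a question for the calculation.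

B: Energies are electronic, at B3LYP-D3(BJ)/def2-SVP; the barrier is counted from the minimum at the reactant end of the path; each number in a solvent rests on single points at the gas-phase geometries and is set against the gas phase; 0.5 kcal/mol or less counts as about the same.

A: The calculation gives the step a barrier of 28.8 kcal/mol in the gas phase.

B: With the conductor-like model, acetonitrile lowers the barrier by 0.7 kcal/mol; toluene lowers it by 0.4 kcal/mol: the second counts as about the same as in the gas phase.

A: With SMD, acetonitrile lowers the barrier by 2.0 kcal/mol; toluene lowers it by 1.5 kcal/mol.

B: Between the conductor-like model and SMD the barrier differs most for acetonitrile: by 1.3 kcal/mol, SMD's being the lower.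

A: By charge is meant the IAO charge.

B: The labelled atoms are the six chain carbons as drawn, C1, C2, C4, C5, C8 and C9: C8-C1 forms, C9-C2 breaks, C4-C9 rises to a double bond, C2-C5 rises to a double bond, C8-C4 drops to a single bond and C5-C1 drops to a single bond.

A: The labelled atoms bear about as much charge, whatever its sign, at the transition state as at the reactant end of the path.

B: In every 100 steps computed alike whose labelled atoms bear about as much charge, signs aside, at the transition state, acetonitrile in the conductor-like model lowers the barrier in 51, raises it in 16 and leaves it about the same in 33: this step belongs to the 51 with the lower barrier; in SMD acetonitrile lowers this step's barrier.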